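Notes to self, starting with what sits at the reacting atoms in `CC(=O)[CH:9]=[N+:4]=[N-:1].c1coc([C:5]#[N:2])n1>>CC(=O)[C@@H:9]1[N:4]=[N:1][N:2]=[C:5]1c1ncco1`: C9 carries an acetyl group and one hydrogen, and C5, the carbon of the cyano group, is attached to an oxazole ring. As drawn, from left to right, this step is a 1,3-dipolar cycloaddition of a diazo compound to a nitrile.

The diazo compound is `CC(=O)[CH:9]=[N+:4]=[N-:1]`. Its reacting unit is a chain of three atoms, C9, N4 and N1, with a formal positive charge on N4 and a formal negative charge on the terminal N1. C9 is joined directly to the carbonyl carbon of the acetyl group, and the methyl group lies on the far side of that carbonyl carbon. The drawing gives C9-N4 and N4-N1 as double bonds.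

The nitrile is `[N:2]#[C:5]c1ncco1`. Its ring has five members, and the ring carbon bearing the cyano group lies between the ring oxygen and the ring nitrogen. C5-N2 is drawn as a triple bond, and N2 is terminal, with no other group on it.

Two bonds form: C9-C5 joins the diazo carbon to the cyano carbon, and N1-N2 joins the two terminal nitrogens. C9-N4 drops to a single bond, and C5-N2 drops to a double bond. N4-N1 is drawn double on both sides of the arrow. No bond breaks as drawn.

New in `CC(=O)[C@@H:9]1[N:4]=[N:1][N:2]=[C:5]1c1ncco1` is a five-membered ring of two carbons and three nitrogens, drawn with no formal charges. C9 now bears the hydrogen, the acetyl group, N4 and C5, and the drawing gives it a defined configuration. C5 bears the oxazole ring and is double-bonded to N2.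

B3LYP-D3(BJ)/def2-SVP, gas phase, for energies, geometries and harmonic frequencies alike; in this class two molecules meet at the saddle point, and both barriers count from the separated molecules. The energy that vibrations keep at absolute zero, the zero-point energy, differs between starting point and saddle point: that difference is added. The barrier goes from 17.6 kcal/mol in electronic energy to 18.6 kcal/mol with zero-point energy: by +1.0 kcal/mol. 47 reactions of the class are counted: their median correction is +1.4 kcal/mol, and four of five run from +0.9 kcal/mol to +1.8 kcal/mol. Adding 1.4 kcal/mol to the electronic barrier of each of these reactions gave the one with zero-point energy to within 0.5 kcal/mol in at least four cases in five: the margin to keep. For this reaction the sum is 19.0 kcal/mol, the computed barrier 18.6 kcal/mol: a gap of 0.4 kcal/mol, inside the margin.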